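`C[S@@:9](=[O:1])[S:5][CH2:3]c1cccc(F)c1`

The ring of reacting atoms at the saddle point has five members, H3, O1, S9, S5 and C3, and the reaction as drawn is `C[S@@:9](=[O:1])[S:5][CH2:3]c1cccc(F)c1>>C[S:9][OH:1].Fc1cccc([CH:3]=[S:5])c1`. As drawn, from left to right, this step is a syn elimination of a thiosulfinate over five centres, giving a thiocarbonyl compound and a sulfenic acid. The reactant `C[S@@:9](=[O:1])[S:5][CH2:3]c1cccc(F)c1` is built on a chain of two sulfur atoms. S9 carries a methyl group and O1, which is drawn doubly bonded to it, and S9 is a stereocentre as drawn. S5 has two neighbours, S9 and C3. C3 is a methylene carbon that bears H3, a second hydrogen and an aryl group, in which a fluorine stands meta to C3. H3-C3 and S5-S9 break. H3-O1 forms and S9-O1 drops to a single bond, giving the sulfenic acid `C[S:9][OH:1]`, in which S9 bears the methyl group and a new hydroxyl group. C3-S5 rises to a double bond in the thiocarbonyl compound `Fc1cccc([CH:3]=[S:5])c1`, in which C3 now bears one hydrogen and the aryl group. In this class one molecule passes through the saddle point; level, geometries and harmonic frequencies: B3LYP-D3(BJ)/def2-SVP, gas phase; both barriers count from the reactant at its lowest located minimum. Zero-point energy is what a molecule's vibrations keep at absolute zero; a barrier takes in its change from starting point to saddle point. In electronic energy the barrier is 15.3 kcal/mol, with zero-point energy 11.6 kcal/mol: this step's correction comes to -3.7 kcal/mol. -3.5 kcal/mol is the median correction over 96 of the class's steps, and -3.9 kcal/mol to -3.3 kcal/mol holds four in five of them; the step told here lies inside that range. The electronic barrier of a further step, lowered by 3.5 kcal/mol, estimates the barrier with zero-point energy; the margin, 0.4 kcal/mol, was enough for at least four in five counted steps. Tried on this step: 15.3 kcal/mol with 3.5 kcal/mol taken off comes to 11.8 kcal/mol; the calculation gives 11.6 kcal/mol: 0.2 kcal/mol off, inside the margin. A basis as small as def2-SVP describes oxidised sulfur poorly. B3LYP-D3(BJ)/def2-SVP puts this step's electronic barrier too low: on the same geometries ωB97M-V/def2-TZVP gives 25.8 kcal/mol.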